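Which bonds change in the step below, which groups sit at its reacting atoms, and what is its barrier?

The reaction is `COC(=O)[C:8]1=[C:4](c2ccc(Cl)cc2)[CH2:6][N:5]=[N:2][CH2:9]1>>COC(=O)[C:8]([C:4](c1ccc(Cl)cc1)=[CH2:6])=[CH2:9].[N:5]#[N:2]`. The step drawn here, read from left to right, is a retro-Diels-Alder loss of dinitrogen from a 3,6-dihydropyridazine to a diene.

The methyl ester group sits on C8 and the para-chlorophenyl group on C4, and these two carbons are joined by the carbon-carbon double bond of the reactant. Next to them stand two methylene carbons: C9 is bonded to C8, and C6 is bonded to C4. Each methylene carbon carries two hydrogens and a bond to one nitrogen, C9 to N2 and C6 to N5, and N2 and N5 are joined by a double bond. The ring as drawn has six members, four carbons and two nitrogens.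

Two bonds break: C6-N5 and C9-N2. The six-membered ring opens, and both nitrogens end up in one molecule, dinitrogen, in which N2-N5 rises to a triple bond. In the open-chain product, C6-C4 rises to a double bond, C8-C9 rises to a double bond, and C4-C8 drops to a single bond. The two methylene carbons are the terminal carbons of the diene, and the two substituted carbons are its inner carbons.

The geometries are those optimised in the gas phase, and a solvent model enters by single-point energies on them; every barrier is taken from the reactant at its lowest located minimum; barriers are told in electronic energy, at B3LYP-D3(BJ)/def2-SVP. In a conductor-like polarizable continuum model of acetonitrile this step's barrier is 12.0 kcal/mol; in the SMD (solvation model based on density) continuum model of acetonitrile it is 12.8 kcal/mol; the shift with the change of model is +0.8 kcal/mol. Across the 345 steps counted in this class, the median of the shifts is +0.7 kcal/mol, and +0.5 kcal/mol to +0.9 kcal/mol is the span of eight in ten; this step belongs to those counted and lies within that span. Should a further step of the class come up, the barrier in the conductor-like model of acetonitrile plus 0.7 kcal/mol serves as the estimate of the one in the SMD model of acetonitrile; that estimate has a margin of 0.2 kcal/mol, the farthest that the span runs from its median; the margin speaks of the shift alone and leaves open whether either model is right. Carried out on this step, the rule gives 12.0 kcal/mol plus 0.7 kcal/mol, that is 12.7 kcal/mol; computed in the SMD model of acetonitrile, the barrier is 12.8 kcal/mol; the gap, 0.1 kcal/mol, lies inside the margin; without the 0.7 kcal/mol of the rule the gap is 0.8 kcal/mol.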